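`O=[C:8]=[C:4](Cl)Cl.COC(OC)[CH:6]=[O:3]`

Looking at the two structures, the forecaster reasoned that C8, the carbon between the oxygen and the dichlorinated carbon, would be a hard and strongly electrophilic centre. Partner A is `O=[C:8]=[C:4](Cl)Cl`, which bears C4 and C8, and partner B is `COC([CH:6]=[O:3])OC`, which bears O3 and C6. Reading the drawing: the product is a four-membered ring made of O3, C8, C4 and C6, with both chlorines on C4, the dimethoxymethyl group on C6 and an exocyclic carbonyl oxygen on C8. C4-C6 and C8-O3 are the two bonds that form. C4-C8 drops to a single bond, and C6-O3 drops to a single bond.

The forecaster reasoned that O3 would be the nucleophilic end of partner B and that it would make the first and more advanced contact, the one to C8. It expected C4 to swing in only afterwards, toward a C6 that would by then be partly positive. The forecaster guessed a short C8-O3 and a long C4-C6 at the transition state. The dimethoxymethyl group on C6 was thought to keep C4-C6 long without blocking the step.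

Then the height of the climb. Partner A should be strongly electrophilic with its two chlorines, and partner B should be only a moderate nucleophile. The forecaster reasoned that this pairing would help the step, and it thought that the strong carbonyl pi bond of partner B would keep the step from being trivial. From that balance the forecaster guessed a single figure for the barrier. With one contact short and the other long, the forecaster judged the transition state central overall.

Now the calculation, geometry to begin with. The path runs in one stage. The optimised structure has C4-C6 at 2.64 Å at the transition state. The forecast of 2.35 Å for C4-C6 was 0.29 Å too short. For the other forming bond, the geometry gives C8-O3 at 1.57 Å. The forecast of 1.85 Å for C8-O3 was 0.28 Å too long. For reference, the finished ring has C4-C6 at 1.55 Å at the product end of the path and C8-O3 at 1.37 Å.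

Next, how far each bond has come. Charges are IAO charges and bond orders are Wiberg bond orders in the IAO basis, at B3LYP-D3(BJ)/def2-SVP. The same structure carries a C4-C6 bond order of 0.23 at the transition state and a C8-O3 bond order of 0.64. The two bonds drawn double in the partners come with a C4-C8 bond order of 1.30 and a C6-O3 bond order of 1.44. C4-C6 has made 24% of its change in bond order, and C8-O3 has made 61% of its change in bond order. Along the path C4-C6 lags behind C8-O3. On average the two forming bonds stand at 42% of their change in bond order at the transition state, and the calculation adds a synchronicity of 0.56 at the transition state. Where does that put the transition state as a whole? The blind forecast that the transition state would be central holds: the transition state is central.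

Charges go next, each beside its reactant value. For the oxygen, the path opens with a charge of -0.37 e on O3 at the reactant end of the path and arrives at a charge of -0.26 e on O3 at the transition state. For the aldehyde carbon, it opens with a charge of 0.25 e on C6 at the reactant end of the path and arrives at a charge of 0.20 e on C6 at the transition state.

For the energies, the level is ωB97M-V/def2-TZVP//B3LYP-D3(BJ)/def2-SVP in the gas phase and the energies are given in electronic energy, unless something else is named; a barrier is counted from the separated molecules. Which pair of frontier orbitals stands closer? The gap from the HOMO of partner B to the LUMO of partner A at B3LYP-D3(BJ)/def2-SVP, 4.4 eV, is smaller than the gap from the HOMO of partner A to the LUMO of partner B at B3LYP-D3(BJ)/def2-SVP, 5.3 eV. Start to finish, the step comes with a -44.2 kcal/mol reaction energy in electronic energy between the separate, relaxed molecules of the two sides at ωB97M-V/def2-TZVP//B3LYP-D3(BJ)/def2-SVP in the gas phase. What does reaching the transition state cost each partner? The electronic distortion energy of partner B at B3LYP-D3(BJ)/def2-SVP in the gas phase, 5.1 kcal/mol, is smaller than that of partner A, 29.8 kcal/mol. The 29.8 kcal/mol of electronic energy to distort partner A, the 5.1 kcal/mol of electronic energy to distort partner B and the electronic interaction energy of -21.6 kcal/mol between them add up to the barrier of 13.3 kcal/mol in electronic energy above the separated molecules at B3LYP-D3(BJ)/def2-SVP in the gas phase. The figure to keep in these notes is a 19.4 kcal/mol barrier in electronic energy above the separated molecules at ωB97M-V/def2-TZVP//B3LYP-D3(BJ)/def2-SVP in the gas phase. The blind forecast of 20.0 kcal/mol for the barrier in electronic energy above the separated molecules at ωB97M-V/def2-TZVP//B3LYP-D3(BJ)/def2-SVP in the gas phase was 0.6 kcal/mol too high, which counts as a hit.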